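`N#CC[N:9]=[N+:3]=[N-:6].COC(OC)/[CH:2]=[CH:7]/C`

N9-C2 and N6-C7 are the two bonds I have to make in `N#CC[N:9]=[N+:3]=[N-:6].COC(OC)/[CH:2]=[CH:7]/C>>COC(OC)[C@H:2]1[N:9](CC#N)[N:3]=[N:6][C@@H:7]1C`. As drawn, from left to right, this step is a 1,3-dipolar cycloaddition of an azide to an alkene. I read the structures now. N9 carries the cyanomethyl group, N3 is the central nitrogen of the azide, and N6 is its terminal nitrogen. C2 carries the carbon with two methoxy groups, and C7 carries a methyl group. C2-C7 drops to a single bond. N9-N3 drops to a single bond. At the saddle point the reacting atoms form a ring of five atoms.

I fix my ground next. The saddle point and the minima on both sides were optimised at B3LYP-D3(BJ)/def2-SVP in the gas phase. Every other level is a single point on those geometries. Two questions stay open. How far does the barrier differ from level to level? How high is it at each one? I need an energy now. Unless the sentence names something else, read every energy as electronic energy at B3LYP-D3(BJ)/def2-SVP in the gas phase and every barrier as measured from the separated molecules.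

I take the shifts one at a time. I start by changing the basis set alone: from B3LYP-D3(BJ)/def2-SVP to B3LYP-D3(BJ)/def2-TZVP//B3LYP-D3(BJ)/def2-SVP the barrier, counted from the separated molecules, rises by 4.7 kcal/mol; both barriers are in electronic energy in the gas phase. Then I change functional and basis set at once: from B3LYP-D3(BJ)/def2-SVP to M06-2X/6-31G(d)//B3LYP-D3(BJ)/def2-SVP the barrier, counted from the separated molecules, rises by 4.0 kcal/mol; both barriers are in electronic energy in the gas phase. I make a double change again: from B3LYP-D3(BJ)/def2-SVP to ωB97M-V/def2-TZVP//B3LYP-D3(BJ)/def2-SVP the barrier, counted from the separated molecules, rises by 7.1 kcal/mol; both barriers are in electronic energy in the gas phase. Now I keep the basis set and change the functional: from B3LYP-D3(BJ)/def2-SVP to ωB97X-D/def2-SVP//B3LYP-D3(BJ)/def2-SVP the barrier, counted from the separated molecules, rises by 4.4 kcal/mol; both barriers are in electronic energy in the gas phase. One last level remains: from B3LYP-D3(BJ)/def2-SVP to ωB97X-D/def2-TZVP//B3LYP-D3(BJ)/def2-SVP the barrier, counted from the separated molecules, rises by 9.1 kcal/mol; both barriers are in electronic energy in the gas phase.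

I turn to the barriers themselves. Level after level on the same structures (the saddle point and the minima on both sides, from B3LYP-D3(BJ)/def2-SVP), the barrier in electronic energy above the separated molecules in the gas phase reads 10.8 kcal/mol at B3LYP-D3(BJ)/def2-SVP, 15.5 kcal/mol at B3LYP-D3(BJ)/def2-TZVP, 14.8 kcal/mol at M06-2X/6-31G(d), 17.9 kcal/mol at ωB97M-V/def2-TZVP, 15.2 kcal/mol at ωB97X-D/def2-SVP and 19.9 kcal/mol at ωB97X-D/def2-TZVP.

Now I look at the two ends of the path. What energy separates them at each level? In the calculation the step has a reaction energy that comes to -34.0 kcal/mol in electronic energy between the separate, relaxed molecules of the two sides at B3LYP-D3(BJ)/def2-SVP in the gas phase. I write down next a reaction energy that comes to -26.2 kcal/mol in electronic energy between the separate, relaxed molecules of the two sides at B3LYP-D3(BJ)/def2-TZVP//B3LYP-D3(BJ)/def2-SVP in the gas phase. Beside it I place a reaction energy that comes to -40.9 kcal/mol in electronic energy between the separate, relaxed molecules of the two sides at M06-2X/6-31G(d)//B3LYP-D3(BJ)/def2-SVP in the gas phase. Then comes a reaction energy that comes to -36.1 kcal/mol in electronic energy between the separate, relaxed molecules of the two sides at ωB97M-V/def2-TZVP//B3LYP-D3(BJ)/def2-SVP in the gas phase. My list goes on with a reaction energy that comes to -41.1 kcal/mol in electronic energy between the separate, relaxed molecules of the two sides at ωB97X-D/def2-SVP//B3LYP-D3(BJ)/def2-SVP in the gas phase. It closes with a reaction energy that comes to -33.4 kcal/mol in electronic energy between the separate, relaxed molecules of the two sides at ωB97X-D/def2-TZVP//B3LYP-D3(BJ)/def2-SVP in the gas phase.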